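`FC(F)(F)O[C@@H:7]([CH:4]=[CH2:5])[O:1][C:3]#[N:9]`

Let me start with the bonds. N9-C5 forms. O1-C7 breaks. That is the core of the change, and I write the whole reaction down to keep the labels straight: `FC(F)(F)O[C@@H:7]([CH:4]=[CH2:5])[O:1][C:3]#[N:9]>>FC(F)(F)O/[CH:7]=[CH:4]/[CH2:5][N:9]=[C:3]=[O:1]`.

I read the reactant `FC(F)(F)O[C@@H:7]([CH:4]=[CH2:5])[O:1][C:3]#[N:9]` atom by atom. C7 carries four things: a hydrogen, the trifluoromethoxy group, the vinyl group made of C4 and C5, and O1. O1 is joined to C3, and C3 holds a triple bond to N9. That makes a cyanate hanging on an allylic carbon. N9 is the open end of that chain. C5 is the open end of the vinyl group.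

Now the product `FC(F)(F)O/[CH:7]=[CH:4]/[CH2:5][N:9]=[C:3]=[O:1]`. N9 sits on C5. O1 has let go of C7. The other four bonds adjust as drawn. C3-O1 rises to a double bond. N9-C3 drops to a double bond. C7-C4 rises to a double bond. C4-C5 drops to a single bond. The cyanate has become an isocyanate, and the double bond of the carbon chain now stands between C7 and C4, next to the trifluoromethoxy group.

I count the reacting atoms: O1, C3, N9, C5, C4, C7. At the transition state they form a ring of six atoms.

What is open? Where on the path does the transition state lie? How long are N9-C5 and O1-C7 there? Do these two bonds change together, or one after the other? And how high is the barrier?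

I need conventions to go on. For the energies: unless something else is named, an energy here is an electronic energy at B3LYP-D3(BJ)/def2-SVP in the gas phase, and a barrier is counted from the minimum at the reactant end of the path. For the bonds: bond orders are Wiberg bond orders in the IAO basis.

I go to the reactant end of the path. What I want to see there is the gap between N9 and C5, and the state of the bond that holds O1 on C7. The calculation finds that at 1% of the stretch of the path in which the bonds change the electronic energy at B3LYP-D3(BJ)/def2-SVP in the gas phase is 5.4 kcal/mol above the minimum at the reactant end of the path, with N9-C5 at 2.87 Å (bond order 0.02), O1-C7 at 1.55 Å (0.75).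

Next I move to the top of the profile. Again I watch the same two distances and their bond orders, side by side, with the energy that belongs to them. In the computed path, at 32% of that stretch the energy is 12.3 kcal/mol, with N9-C5 at 2.51 Å (bond order 0.15), O1-C7 at 2.03 Å (0.32).

This point is the saddle: the transition state lies at 32% of the stretch of the path in which the bonds change.

Now the barrier itself. The path's own level yields a 12.3 kcal/mol barrier in electronic energy above the minimum at the reactant end of the path at B3LYP-D3(BJ)/def2-SVP in the gas phase. On the same geometries, the second level returns a 17.4 kcal/mol barrier in electronic energy above the minimum at the reactant end of the path at ωB97M-V/def2-TZVP//B3LYP-D3(BJ)/def2-SVP in the gas phase.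

One question is left, the sequence of the two bonds. On that, along the path O1-C7 changes before N9-C5.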